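Bonds to change in `CC(=O)[N-:8][N+:9](C)=[CH2:6].CC[C:4]#[CH:3]>>CC[C:4]1=[CH:3][CH2:6][N:9](C)[N:8]1C(C)=O`: C6-C3 and N8-C4 are the two new ones, C6-N9 drops to a single bond, and C3-C4 goes from triple to double.

The step drawn here, read from left to right, is a 1,3-dipolar cycloaddition of an azomethine imine to an alkyne.

Start with the left partner, `CC(=O)[N-:8][N+:9](C)=[CH2:6]`. It is an open three-atom chain: C6, N9, N8. C6 is a methylene end with two hydrogens, double-bonded to N9. N9 carries a methyl group and the formal positive charge. N8 is joined to N9 by a single bond, carries the formal negative charge and bears an acetyl group.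

The other partner, `CC[C:4]#[CH:3]`, is butyne, a terminal alkyne. C3 is the end carbon and carries one hydrogen. C4 is the inner carbon and carries an ethyl group.

The pairing as drawn: the methylene end C6 meets the hydrogen-bearing C3, and N8, with its acetyl group, meets the ethyl-bearing C4. The methyl group on N9, the ethyl group and the acetyl group all ride along unchanged, and the nitrogen-nitrogen link stays a single bond.

What is new in the product, `CC[C:4]1=[CH:3][CH2:6][N:9](C)[N:8]1C(C)=O`, is a five-membered ring of three carbons and two nitrogens, with one carbon-carbon double bond in it. C6 is now a ring methylene between C3 and N9, C3 still has its hydrogen, C4 bears the ethyl group and N8, and both nitrogens are neutral.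

Geometries from B3LYP-D3(BJ)/def2-SVP; on them electronic energies in the gas phase, barriers from the separated molecules. At M06-2X/def2-TZVP this step's barrier is 13.9 kcal/mol, at ωB97M-V/def2-TZVP 13.3 kcal/mol: a move by -0.6 kcal/mol. Among the 53 steps of its class computed alike the median move is -0.8 kcal/mol; between -1.3 kcal/mol and -0.4 kcal/mol lie eight of ten: this step lies inside that span. In eight of ten or more of these steps the class's median, added to the barrier at M06-2X/def2-TZVP, gave the barrier at ωB97M-V/def2-TZVP to within 0.5 kcal/mol: on a next step of the class computed alike allow for that much. On this step itself 13.9 kcal/mol with the median added gives 13.1 kcal/mol, 0.2 kcal/mol from the 13.3 kcal/mol at ωB97M-V/def2-TZVP: within that allowance; taken as it is, the barrier at M06-2X/def2-TZVP misses that at ωB97M-V/def2-TZVP by 0.6 kcal/mol; this step is one of the 53 steps counted.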